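Start with the groups that sit on the reacting atoms in `C/[CH:6]=[CH:4]\[CH:3]=[CH2:5].COC(=O)[CH:9]=[CH2:7]>>COC(=O)[C@@H:9]1[C@@H:6](C)[CH:4]=[CH:3][CH2:5][CH2:7]1`. The step drawn here, read from left to right, is a Diels-Alder reaction. What does each molecule bring? The diene, `[CH2:5]=[CH:3]/[CH:4]=[CH:6]\C`, is a chain of four carbons, C6, C4, C3 and C5, with C4-C6 and C5-C3 drawn as its double bonds. C5 is a bare methylene end. C6 carries a methyl group, drawn on the same side of the C4-C6 double bond as C3. The dienophile, `[CH2:7]=[CH:9]C(=O)OC`, has a methylene end at C7, and C9 carries the ester group, a methoxycarbonyl. Which bonds change? C5-C7 forms and C6-C9 forms, so the two molecules are joined at both ends of the diene. C4-C6, C5-C3 and C7-C9 each drop to a single bond, and C3-C4 rises to a double bond. At the saddle point the reacting atoms form a ring of six atoms, and the shape is endo, with the ester carbonyl group s-cis to the C7-C9 double bond. And what is new in the product, `COC(=O)[C@H:9]1[CH2:7][CH2:5][CH:3]=[CH:4][C@@H:6]1C`? It is a six-membered carbon ring, in which C6 now bears the methyl group and its new neighbour C9 bears the ester group. Both barriers count from the separated molecules, at B3LYP-D3(BJ)/def2-SVP, with geometries and harmonic frequencies of that level, as ideal gases at 298.15 K and 1 atm each; in this class two molecules meet at the saddle point. A free energy of activation holds more than the electronic barrier: the changes in zero-point energy and thermal enthalpy, and the entropy change times minus the temperature. +15.3 kcal/mol: that is the correction of this step, whose barrier is 15.3 kcal/mol in electronic energy and 30.6 kcal/mol in free energy. Two molecules become one unit at the saddle point, so free motion turns into vibration: the entropy term alone comes to +14.2 kcal/mol. 3,917 of this class's steps give a median correction of +15.0 kcal/mol; their middle four fifths span +14.2 kcal/mol to +15.8 kcal/mol; the step told here lies inside that range. A margin of 0.8 kcal/mol around the electronic barrier plus 15.0 kcal/mol took in at least four in five of these steps: keep it for a further step. This step's own sum, 30.3 kcal/mol, misses the computed 30.6 kcal/mol by 0.3 kcal/mol: inside the margin. This step's electronic barrier is better taken from ωB97M-V/def2-TZVP, which on the same geometries gives 22.4 kcal/mol.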